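I start where the forecaster started. It could see the structures and the bonds that change. It could see the level and the medium too. It could see no number of the calculation. That is the position I want to reason from, so the structures come before anything else.

The reaction as drawn is `CC[C:3](=O)[O:9]/[CH:4]=[N:1]/C>>CC[C:3](=O)[N:1](C)[CH:4]=[O:9]`.

The step drawn here, read from left to right, is a Mumm rearrangement.

I read the left side atom by atom. C3 is the carbonyl carbon of a propanoyl group. C3 is bonded to O9. O9 is bonded to C4. C4 carries one hydrogen and a double bond to N1. N1 bears a methyl group.

Now the right side. C3 is still the carbonyl carbon of the propanoyl group, but its partner is now N1. N1 carries three single bonds, to C3, to C4 and to the methyl group. C4 keeps its hydrogen and carries a double bond to O9.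

So the propanoyl group has moved from O9 to N1. I write down what that demands. N1-C3 forms. O9-C3 breaks. C4-N1 drops to a single bond. C4-O9 rises to a double bond. Those are the changes to keep track of.

What did the forecaster make of this? The forecaster reasoned that the lone pair on N1 would swing in and attack C3. The forecaster pictured one cyclic arrangement running through N1, C4, O9 and C3. The forecaster judged that the orbital overlap at the migrating carbon would be awkward in that cycle. That awkwardness should weigh on the barrier even with a good nucleophile at N1. The forecaster pictured C3 sitting between N1 and O9 in a roughly symmetric, tetrahedral-like arrangement. The forming bond should still be long at the transition state. The breaking bond should already be stretched beyond an ordinary ester single bond. The forecaster judged bond making and bond breaking to be comparably advanced. The forecaster concluded that the transition state would be central.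

Now I turn to the calculation, and energy comes up.

What follows is electronic energy at ωB97M-V/def2-TZVP on geometries from B3LYP-D3(BJ)/def2-SVP in the gas phase wherever nothing else is named, with each barrier counted from the reactant at its lowest located minimum.

How high is the climb? The calculation gives a barrier of 21.7 kcal/mol in electronic energy above the reactant at its lowest located minimum at ωB97M-V/def2-TZVP//B3LYP-D3(BJ)/def2-SVP in the gas phase.

The blind forecast of 32.0 kcal/mol for the barrier in electronic energy above the reactant at its lowest located minimum at ωB97M-V/def2-TZVP//B3LYP-D3(BJ)/def2-SVP in the gas phase came out 10.3 kcal/mol too high.

What does the path look like between the two ends? The path runs in one stage.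

I take the forming bond now. The new bond ends up as N1-C3 measuring 1.42 Å at the product end of the path. On the way there the optimised structure has N1-C3 measuring 1.94 Å at the transition state.

The forecast of 2.00 Å for N1-C3 came out 0.06 Å too long, which counts as a hit.

Now the bond that goes. It begins as O9-C3 measuring 1.39 Å at the reactant end of the path. The structure at the top of the climb has O9-C3 measuring 1.80 Å at the transition state.

The forecast of 1.85 Å for O9-C3 came out 0.05 Å too long, which counts as a hit.

That settles the distances. I move on to the electrons.

Bond orders are Wiberg bond orders in the IAO basis and charges are IAO charges, at B3LYP-D3(BJ)/def2-SVP.

I read the charges in pairs, one atom at a time. For the oxygen, the pair is -0.32 e on O9 at the reactant end of the path and -0.44 e on O9 at the transition state. For the nitrogen, the pair is -0.31 e on N1 at the reactant end of the path and -0.29 e on N1 at the transition state. For the migrating carbon, the pair is 0.53 e on C3 at the reactant end of the path and 0.50 e on C3 at the transition state.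

Now the bond orders. The two bonds at the migrating carbon appear as N1-C3 with a bond order of 0.40 and O9-C3 with a bond order of 0.45. The two bonds at C4 appear as C4-O9 with a bond order of 1.33 and C4-N1 with a bond order of 1.60.

How far has each bond come? N1-C3 stands at 37% of its change in bond order. O9-C3 stands at 54% of its change in bond order. On average the two forming and breaking bonds stand at 46% of their change in bond order. The calculation adds a synchronicity of 0.81 at the transition state.

One question remains: where on the path does the transition state stand?

The blind forecast that the transition state would be central holds: this is a central transition state.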